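Which bonds have to be made and broken on the way across `CC[CH:7]=[N+:2]=[N-:3].C[C:5]([N+](=O)[O-])=[CH2:4]>>CC[C@H:7]1[N:2]=[N:3][C@:5](C)([N+](=O)[O-])[CH2:4]1`? As drawn, from left to right, this step is a 1,3-dipolar cycloaddition of a diazo compound to an alkene.

Two bonds form: C7-C4 and N3-C5. Two drawn double bonds give way to single ones: C7-N2 drops to a single bond, and C4-C5 drops to a single bond. Neither of these comes apart, and the drawn structures show no bond that breaks outright. N2-N3 is drawn as a double bond on both sides of the arrow.

What does the diazo compound bring to the reacting atoms? In `CC[CH:7]=[N+:2]=[N-:3]` the chain C7, N2, N3 carries the reaction. C7 is doubly bonded to N2, which bears a formal positive charge, and N2 is doubly bonded to N3, which bears a formal negative charge. C7 also bears one hydrogen and an ethyl group.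

What does the alkene bring? In `[CH2:4]=[C:5](C)[N+](=O)[O-]` the double bond joins C4 and C5. C4 is a methylene end, with two hydrogens and no other group. C5 bears a methyl group and a nitro group, so both of its remaining positions hold something other than hydrogen.

Which end meets which? C7 goes to C4, and N3 goes to C5. The carbon with the ethyl group therefore joins the methylene end, while the terminal nitrogen joins the carbon that holds the methyl and nitro groups. The ethyl, methyl and nitro groups keep their places on their carbons, and none of their bonds stands among those that change.

What comes out? The product `CC[C@@H:7]1[CH2:4][C@@:5](C)([N+](=O)[O-])[N:3]=[N:2]1` is a ring of five atoms that runs C7, N2, N3, C5, C4 and back to C7. N2 and N3 are neighbours in this ring, and the formal charges of the diazo group are gone. C4 is now a ring methylene between C7 and C5. C7 holds the ethyl group and one hydrogen; C5 holds the methyl and nitro groups. Both are stereocentres, each drawn with a defined configuration.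

What do the reacting atoms look like on the path between these two ends? At the saddle point C7, N2, N3, C5 and C4 form a ring of five atoms. How far have C7-C4 and N3-C5 come there?

At B3LYP-D3(BJ)/def2-SVP in the gas phase: electronic energies, counted from the complex of the two partners; a bond's progress is the share made of its change in Wiberg bond order between the path's two ends. The step has a barrier of 8.9 kcal/mol and a reaction energy of -29.6 kcal/mol. The saddle point in numbers: C7-C4 2.17 Å (bond order 0.37) and N3-C5 2.48 Å (bond order 0.18). There the two forming bonds have come 28% of their way on the mean; in its class, 657 steps computed alike, the median is 34% and eight of ten lie between 27% and 39%: this step lies at the lower edge of that span, within a point of its end. Halved at the median of their reaction energies, -23.3 kcal/mol, these steps show a median of 32% at the saddle points of the more downhill half and of 37% in the other half: in this class the bonds have come less far at the saddle points of the more downhill steps; this step is of the more downhill half. Its class beside two others computed alike, in the order of their median reaction energies; each gives that median and the median of how far the bonds have come at the saddle points: a 1,3-dipolar cycloaddition of a nitrone to an alkyne, 223 steps: -43.3 kcal/mol, 31%; this step's class, 657 steps: -23.3 kcal/mol, 34%; a loss of carbon monoxide from a pyrrole-2,3-dione to an imidoylketene, 49 steps: +39.7 kcal/mol, 75%. On a next step of this step's class allow for 7 points to either side of the class's median: eight of ten or more of its steps lie within that; less far the more downhill that next step is. This step's reaction energy is better taken from ωB97M-V/def2-TZVP, which on the same geometries gives -37.5 kcal/mol. At ωB97M-V/def2-TZVP the median reaction energy for this step's class would be about -31 kcal/mol in place of -23.3 kcal/mol. At ωB97M-V/def2-TZVP the median reaction energy for the loss of carbon monoxide from a pyrrole-2,3-dione to an imidoylketene would be about +31 kcal/mol in place of +39.7 kcal/mol.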